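In the azide `Fc1cccc([N:5]=[N+:7]=[N-:9])c1`, N5 carries the fluorinated aryl ring, N7 is the central nitrogen and N9 is the terminal one. In the partner `CO[CH:6]=[CH2:3]`, C6 bears the methoxy group and C3 is the bare methylene end. The step as drawn is `Fc1cccc([N:5]=[N+:7]=[N-:9])c1.CO[CH:6]=[CH2:3]>>CO[C@H:6]1[N:9]=[N:7][N:5](c2cccc(F)c2)[CH2:3]1`. As drawn, from left to right, this step is a 1,3-dipolar cycloaddition of an azide to an alkene. N5-C3 forms as a new bond, and so does N9-C6. C3-C6 drops to a single bond, and N5-N7 drops to a single bond as well. At the transition state the reacting atoms form a ring of five atoms.

How high that saddle point lies cannot be read from the drawing. The forecaster reasoned that the addition should be slow because the azide would lose conjugation in bending and both partners would need strong distortion to reach bonding distance. The forecaster expected the methoxy group to narrow the gap between the partners and the fluorine to help slightly. For the overall energy, the forecaster reasoned that turning one alkene bond and one azide bond into two new single bonds should release energy. The forecaster argued that the ring of three adjacent nitrogens should limit the gain. Lost conjugation at the arene and at the oxygen lone pair should cost a little more.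

What follows is electronic energy at ωB97M-V/def2-TZVP on geometries from B3LYP-D3(BJ)/def2-SVP in the gas phase, with each barrier counted from the separated molecules, wherever nothing else is named. The calculation finds a barrier of 23.7 kcal/mol at ωB97M-V/def2-TZVP//B3LYP-D3(BJ)/def2-SVP in the gas phase, in electronic energy, above the separated molecules. The blind forecast of 19.0 kcal/mol for the barrier in electronic energy above the separated molecules at ωB97M-V/def2-TZVP//B3LYP-D3(BJ)/def2-SVP in the gas phase proved 4.7 kcal/mol too low.

The same saddle point can be quoted in other kinds of energy, beginning from this bare electronic value. Zero-point energy is the vibrational energy that a molecule keeps even at absolute zero. With that term the step shows a barrier of 24.3 kcal/mol at ωB97M-V/def2-TZVP//B3LYP-D3(BJ)/def2-SVP in the gas phase, in electronic energy with zero-point energy, above the separated molecules. Going from electronic energy to electronic energy with zero-point energy at B3LYP-D3(BJ)/def2-SVP in the gas phase moves the barrier, counted from the separated molecules, by 0.6 kcal/mol: the two values count as about the same. Next comes a barrier of 24.0 kcal/mol at ωB97M-V/def2-TZVP//B3LYP-D3(BJ)/def2-SVP in the gas phase, in enthalpy, above the separated molecules. Going from electronic energy to enthalpy at B3LYP-D3(BJ)/def2-SVP in the gas phase moves the barrier, counted from the separated molecules, by 0.3 kcal/mol: the two values count as about the same.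

The harmonic treatment of free energy yields a barrier of 36.2 kcal/mol at ωB97M-V/def2-TZVP//B3LYP-D3(BJ)/def2-SVP in the gas phase, in free energy (harmonic, 1 atm), above the separated molecules. Going from electronic energy to free energy (harmonic, 1 atm) at B3LYP-D3(BJ)/def2-SVP in the gas phase raises the barrier, counted from the separated molecules, by 12.5 kcal/mol. The low modes, handled after Grimme, bring a barrier of 37.2 kcal/mol at ωB97M-V/def2-TZVP//B3LYP-D3(BJ)/def2-SVP in the gas phase, in free energy (low modes after Grimme, 1 atm), above the separated molecules. The standard state is the last setting on hand. The harmonic treatment there shows a barrier of 34.3 kcal/mol at ωB97M-V/def2-TZVP//B3LYP-D3(BJ)/def2-SVP in the gas phase, in free energy (harmonic, 1 M), above the separated molecules. The Grimme treatment of the low modes there shows a barrier of 35.3 kcal/mol at ωB97M-V/def2-TZVP//B3LYP-D3(BJ)/def2-SVP in the gas phase, in free energy (low modes after Grimme, 1 M), above the separated molecules.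

That leaves where the step leads. The path ends at a -26.9 kcal/mol reaction energy at ωB97M-V/def2-TZVP//B3LYP-D3(BJ)/def2-SVP in the gas phase, in electronic energy, between the minima at the two ends of the path. The same path carries a -21.9 kcal/mol reaction energy at B3LYP-D3(BJ)/def2-SVP in the gas phase, in electronic energy, between the minima at the two ends of the path. The step also has a -29.4 kcal/mol reaction energy at ωB97M-V/def2-TZVP//B3LYP-D3(BJ)/def2-SVP in the gas phase, in electronic energy, between the separate, relaxed molecules of the two sides. The blind forecast of -26.0 kcal/mol for the reaction energy in electronic energy between the separate, relaxed molecules of the two sides at ωB97M-V/def2-TZVP//B3LYP-D3(BJ)/def2-SVP in the gas phase proved 3.4 kcal/mol too high.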